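A: Seeing `[CH2:3]=[CH:2]/[CH:5]=[CH:4]\[C@H:6](C)Oc1ccccc1` go to `[CH3:3]/[CH:2]=[CH:5]\[CH:4]=[C:6](/C)Oc1ccccc1`, the forecaster thought at once of a hydrogen shift along the diene. H6 stands on C6, the carbon that also carries the methyl group and the phenoxy group, and C6 is joined to C4.

B: And the chain from there?

A: C4 is doubly bonded to C5, C5 is joined to C2, and C2 is doubly bonded to the methylene end C3. H6-C6 breaks and H6-C3 forms. The forecaster pictured C3 curling back toward H6. It reasoned that the hydrogen would cross in one step with no intermediate.

B: How did it arrive at a barrier?

A: The forecaster argued that the oxygen on C6 would loosen the bond to H6. It reasoned that delocalisation around the cyclic array should keep the cost moderate, so it expected a barrier somewhat below that of an unsubstituted pentadiene.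

B: And the geometry at the saddle point?

A: The forecaster thought that the product would be the more stable side, since the oxygen lone pair should conjugate with the new double bond at C6. It still expected the hydrogen close to midway and guessed a central transition state. The breaking bond should be somewhat shorter than the forming one, in the forecaster's view.

B: Then to the calculation. What does the optimised saddle point look like?

A: It carries a single imaginary frequency of 1596i cm-1, and the hydrogen starts from H6-C6 measuring 1.10 Å at the reactant end of the path. The optimised structure has H6-C3 measuring 1.42 Å at the transition state.

B: That is the forming bond. The forecast of 1.48 Å for H6-C3 was 0.06 Å too long, which counts as a hit.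

A: On the other side of the hydrogen, the same structure shows H6-C6 measuring 1.43 Å. For this breaking bond, the forecast of 1.38 Å for H6-C6 was 0.05 Å too short, which counts as a hit.

B: Lengths are one gauge. How far have the bonds come electronically?

A: A word on terms: by bond order is meant the Wiberg bond order in the IAO basis, by charge the IAO charge, at B3LYP-D3(BJ)/def2-SVP. On that scale H6-C3 has made 49% of its change in bond order at the transition state, and H6-C6 has made 52% of its change in bond order.

B: And the carbon chain?

A: The calculation finds a bond order of 1.28 for C6-C4 and a bond order of 1.48 for C4-C5. Beyond them come a bond order of 1.44 for C5-C2 and a bond order of 1.39 for C2-C3.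

B: Where on the path does that put the saddle point?

A: The blind forecast that the transition state would be central holds: the transition state is central.

B: Does charge collect on the hydrogen as it moves?

A: The migrating atom bears 0.12 e on H6 at the reactant end of the path and 0.12 e on H6 at the transition state.

B: Now the energies. Under which convention?

A: Here what follows is free energy (harmonic, 1 atm) at PBE0-D3(BJ)/def2-TZVP on geometries from B3LYP-D3(BJ)/def2-SVP in the gas phase wherever nothing else is named, with each barrier counted from the reactant at its lowest located minimum. The two sides are linked by a reaction energy in free energy (harmonic, 1 atm) between the separate, relaxed molecules of the two sides at PBE0-D3(BJ)/def2-TZVP//B3LYP-D3(BJ)/def2-SVP in the gas phase that comes to -7.5 kcal/mol.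

B: How high is the climb?

A: The shift has to pass a 30.6 kcal/mol barrier in free energy (harmonic, 1 atm) above the reactant at its lowest located minimum at PBE0-D3(BJ)/def2-TZVP//B3LYP-D3(BJ)/def2-SVP in the gas phase.

B: The blind forecast of 31.0 kcal/mol for the barrier in free energy (harmonic, 1 atm) above the reactant at its lowest located minimum at PBE0-D3(BJ)/def2-TZVP//B3LYP-D3(BJ)/def2-SVP in the gas phase was 0.4 kcal/mol too high, which counts as a hit.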